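The nitrone `CC/[CH:2]=[N+:7](/C)[O-:4]` carries an ethyl group and a hydrogen on C2, which is double-bonded to N7. N7 bears a methyl group and O4, with a formal positive charge on N7 and a formal negative charge on O4. The alkyne `COB(OC)[C:8]#[CH:3]` has a dimethoxyboryl group on C8 and a lone hydrogen on C3. The two ends of the triple bond differ, and the nitrone can meet them in two orientations.

In the substituted carbon at carbon path, C2-C8 forms and O4-C3 forms, which gives `CC[C@H:2]1[C:8](B(OC)OC)=[CH:3][O:4][N:7]1C`, with the boron-bearing ring carbon bonded to C2. In the substituted carbon at oxygen path, C2-C3 forms and O4-C8 forms, which gives `CC[C@H:2]1[CH:3]=[C:8](B(OC)OC)[O:4][N:7]1C`, with the boron-bearing ring carbon bonded to O4. Each product is a ring of five atoms containing C2, N7, O4, C3 and C8, and in each C2-N7 drops to a single bond. The same two molecules enter both paths; what differs is which alkyne carbon meets which end of the nitrone.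

From these structures the forecaster reasoned that the empty p orbital on boron would polarize the triple bond and leave C3 as the electrophilic end. It reasoned that O4 would act as the nucleophilic end of the nitrone. It thought that C2 would pair best with C8 because the empty boron orbital could stabilize negative character in that forming bond. The forecaster expected that matching O4 with C3 and C2 with C8 would give the substituted carbon at carbon path the lower barrier.

Unless something else is named, barriers are counted from the separated molecules and given in electronic energy, in the gas phase, at ωB97M-V/def2-TZVP//B3LYP-D3(BJ)/def2-SVP. The blind forecast that the substituted carbon at carbon path would have the lower barrier does not hold: the barrier in electronic energy above the separated molecules at ωB97M-V/def2-TZVP//B3LYP-D3(BJ)/def2-SVP in the gas phase on the substituted carbon at carbon path, 10.5 kcal/mol, and that on the substituted carbon at oxygen path, 9.8 kcal/mol, are about the same. Put as a gap, the barrier in electronic energy above the separated molecules at ωB97M-V/def2-TZVP//B3LYP-D3(BJ)/def2-SVP in the gas phase of the substituted carbon at oxygen path and that of the substituted carbon at carbon path lie 0.7 kcal/mol apart, which counts as about the same. The substituted carbon at oxygen path and the substituted carbon at carbon path lie too close to name a winner.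

The transition states come next, and at each of them the reacting atoms form a ring of five atoms. By bond order is meant the Wiberg bond order in the IAO basis, at B3LYP-D3(BJ)/def2-SVP. The question for each structure is how far its two forming bonds have come. The transition state is early in both paths.

For the pairing of C2 with C8 and O4 with C3, C2-C8 stands at 30% of its change in bond order at the transition state of the substituted carbon at carbon path, and O4-C3 stands at 36% of its change in bond order. For the pairing of C2 with C3 and O4 with C8, C2-C3 stands at 45% of its change in bond order at the transition state of the substituted carbon at oxygen path, while O4-C8 stands at 21% of its change in bond order. Stated directly for this second pairing, at the transition state of the substituted carbon at oxygen path, O4-C8 is less advanced than C2-C3.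

Two measures place the transition states side by side. Taking the forming bonds as a pair, the mean share of their change in bond order that the two forming bonds have made at the transition state of the substituted carbon at carbon path, 33%, and that at the transition state of the substituted carbon at oxygen path, 33%, are about the same. As for the balance between the two forming bonds, the synchronicity at the transition state of the substituted carbon at carbon path, 0.90, is larger than that at the transition state of the substituted carbon at oxygen path, 0.64.

Beyond the transition states lie the two ring products named above. Between these end points and the starting molecules, the reaction energy in electronic energy between the separate, relaxed molecules of the two sides at ωB97M-V/def2-TZVP//B3LYP-D3(BJ)/def2-SVP in the gas phase on the substituted carbon at carbon path, -47.9 kcal/mol, is lower than that on the substituted carbon at oxygen path, -44.6 kcal/mol.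

A second pair of barriers comes from the method behind the geometries, and it completes the energies: the barrier in electronic energy above the separated molecules at B3LYP-D3(BJ)/def2-SVP in the gas phase on the substituted carbon at oxygen path, 3.5 kcal/mol, is lower than that on the substituted carbon at carbon path, 6.1 kcal/mol.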